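What sits on the reacting atoms? The drawing settles that: `c1cc[c:7]([O:6]/[CH:1]=[N:3]/c2cccnc2)cc1>>c1cc[c:7]([N:3](c2cccnc2)[CH:1]=[O:6])cc1`. On the left, C7 is a carbon of a plain phenyl ring and is bonded to O6. O6 is bonded to C1, which carries one hydrogen and a double bond to N3. N3 bears a pyridine ring. On the right, N3 bears both rings and C1 is a formyl carbon. What must change? C7-N3 forms, C7-O6 breaks, C1-N3 drops to a single bond and O6-C1 rises to a double bond.

The step drawn here, read from left to right, is a Chapman rearrangement.

How high should the climb be? The forecaster reasoned that the lone pair of N3 would attack C7 as C7-O6 stretched. It expected negative charge to gather on a ring with no substituent to carry it. The forecaster thought the pyridine ring would make N3 a weaker nucleophile. It judged that the line of approach to C7 would add a further penalty. And how should the two ends compare? The forecaster reasoned that a carbonyl group on an amide nitrogen would be worth more than the carbon-nitrogen double bond. It expected twisting at N3 to take back some of that gain. The formamide should still be the stable side.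

A barrier needs stated terms, and here the level is ωB97M-V/def2-TZVP//B3LYP-D3(BJ)/def2-SVP in the gas phase and the energies are given in electronic energy, unless something else is named; a barrier is counted from the reactant at its lowest located minimum. So how high is the saddle point? The calculation finds a barrier of 45.6 kcal/mol in electronic energy above the reactant at its lowest located minimum at ωB97M-V/def2-TZVP//B3LYP-D3(BJ)/def2-SVP in the gas phase. The blind forecast of 39.0 kcal/mol for the barrier in electronic energy above the reactant at its lowest located minimum at ωB97M-V/def2-TZVP//B3LYP-D3(BJ)/def2-SVP in the gas phase came out 6.6 kcal/mol too low.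

Does the figure depend on where the count starts? A second starting point stands beside that one, and from it comes a barrier of 46.6 kcal/mol in electronic energy above the minimum at the reactant end of the path at ωB97M-V/def2-TZVP//B3LYP-D3(BJ)/def2-SVP in the gas phase.

What happens when the structures stay and the method changes? With the saddle point and the minima on both sides kept as optimised at B3LYP-D3(BJ)/def2-SVP, the barrier in electronic energy above the reactant at its lowest located minimum in the gas phase comes to 45.0 kcal/mol at B3LYP-D3(BJ)/def2-SVP, 44.2 kcal/mol at B3LYP-D3(BJ)/6-31G(d), 48.5 kcal/mol at M06-2X/6-311+G(d,p), 45.7 kcal/mol at ωB97X-D/6-311+G(d,p) and 45.6 kcal/mol at ωB97M-V/def2-TZVP. How far does each method move the figure from the one that made the geometries? Set against B3LYP-D3(BJ)/def2-SVP, B3LYP-D3(BJ)/6-31G(d)//B3LYP-D3(BJ)/def2-SVP moves the barrier, counted from the reactant at its lowest located minimum, by 0.8 kcal/mol, which counts as about the same, both in electronic energy in the gas phase. Then, set against B3LYP-D3(BJ)/def2-SVP, ωB97X-D/6-311+G(d,p)//B3LYP-D3(BJ)/def2-SVP moves the barrier, counted from the reactant at its lowest located minimum, by 0.7 kcal/mol, which counts as about the same, both in electronic energy in the gas phase. Finally, set against B3LYP-D3(BJ)/def2-SVP, M06-2X/6-311+G(d,p)//B3LYP-D3(BJ)/def2-SVP raises the barrier, counted from the reactant at its lowest located minimum, by 3.5 kcal/mol, both in electronic energy in the gas phase.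

Where does the step lead? The path ends with a reaction energy in electronic energy between the minima at the two ends of the path at ωB97M-V/def2-TZVP//B3LYP-D3(BJ)/def2-SVP in the gas phase that comes to -15.8 kcal/mol. The geometry's own method has a reaction energy in electronic energy between the minima at the two ends of the path at B3LYP-D3(BJ)/def2-SVP in the gas phase that comes to -17.0 kcal/mol. The separate molecules show a reaction energy in electronic energy between the separate, relaxed molecules of the two sides at ωB97M-V/def2-TZVP//B3LYP-D3(BJ)/def2-SVP in the gas phase that comes to -17.5 kcal/mol. The blind forecast of -18.0 kcal/mol for the reaction energy in electronic energy between the separate, relaxed molecules of the two sides at ωB97M-V/def2-TZVP//B3LYP-D3(BJ)/def2-SVP in the gas phase came out 0.5 kcal/mol too low, which counts as a hit.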